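The forecaster thought at once of a cycloaddition in which a five-membered oxygen ring lends its four carbons and an aldehyde lends its carbonyl group. The drawn reaction is `Cl[c:1]1o[cH:3][cH:7][cH:9]1.c1csc([CH:5]=[O:8])c1>>Cl[C@@:1]12O[C@@H:3]([CH:7]=[CH:9]1)[O:8][C@H:5]2c1cccs1`, and partner A is `Cl[c:1]1[cH:9][cH:7][cH:3]o1`, which bears C1, C3, C7 and C9, and partner B is `[O:8]=[CH:5]c1cccs1`, which bears C5 and O8. As drawn, two bonds form: C1-C5 closes between the chlorine-bearing ring carbon and the carbonyl carbon, and C3-O8 closes between the other carbon next to the ring oxygen and the carbonyl oxygen. The product is a bicycle with an oxygen bridge, and the reacting atoms form a ring of six atoms at the endo transition state.

The forecaster reasoned that the furan ring would have to give up its cyclic stabilisation on the way. It reasoned further that a carbonyl group without an acid beside it should be a poor partner for such a ring. The chlorine on C1 was expected to make the new bond at that carbon harder to form. The thiophene ring was expected to take away some of the carbonyl carbon's electrophilic character, and the forecaster thought that a favourable contact between the two rings in the endo arrangement could give some of this back. From this balance the forecaster guessed its barrier.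

On the lengths, the forecaster pictured the furan terminus attacking the electrophilic carbonyl carbon, so it expected the carbon-carbon contact to be the tighter one at the saddle point. The carbonyl oxygen was thought to be a reluctant partner, so the carbon-oxygen contact was expected to stay the more open of the two. Since the reaction should destroy the cyclic stabilisation and should give back no great amount of energy, the forecaster expected a transition state midway between the two sides.

Geometry comes first in the calculation. The optimised saddle point has a C1-C5 distance of 1.94 Å at the transition state; the forecast of 2.05 Å for C1-C5 is 0.11 Å longer than the calculated value and counts as a hit. The second contact in the same structure appears as a C3-O8 distance of 1.91 Å. For that oxygen contact, the forecast of 2.35 Å for C3-O8 is 0.44 Å longer than the calculated value. For reference, the finished bicycle has a C1-C5 distance of 1.58 Å at the product end of the path and a C3-O8 distance of 1.45 Å.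

How far has the bonding changed at the saddle point? Throughout, the bond orders are of Wiberg's kind, in the IAO basis and the charges are IAO charges, at B3LYP-D3(BJ)/def2-SVP. By that count C1-C5 has made 58% of its change in bond order at the transition state, and C3-O8 has made 48% of its change in bond order. Over the pair, the two forming bonds have made 53% of their change in bond order on average. Concerning the place of the saddle point between the two sides, the blind forecast that the transition state would be central holds: this is a central transition state.

The height remains, and its convention must be fixed: energies are given in electronic energy with zero-point energy at ωB97X-D/def2-SVP//B3LYP-D3(BJ)/def2-SVP in the gas phase, unless something else is named, and a barrier is counted from the separated molecules. The cost can be split between the two molecules: the 31.0 kcal/mol of electronic energy to distort partner A, the 16.6 kcal/mol of electronic energy to distort partner B and the electronic interaction energy of -24.0 kcal/mol between them add up to the barrier of 23.6 kcal/mol in electronic energy above the separated molecules at B3LYP-D3(BJ)/def2-SVP in the gas phase. The product side is described by a reaction energy of 6.5 kcal/mol in electronic energy with zero-point energy between the separate, relaxed molecules of the two sides at ωB97X-D/def2-SVP//B3LYP-D3(BJ)/def2-SVP in the gas phase. The climb itself comes out as a barrier in electronic energy with zero-point energy above the separated molecules at ωB97X-D/def2-SVP//B3LYP-D3(BJ)/def2-SVP in the gas phase that comes to 26.1 kcal/mol. The blind forecast of 30.0 kcal/mol for the barrier in electronic energy with zero-point energy above the separated molecules at ωB97X-D/def2-SVP//B3LYP-D3(BJ)/def2-SVP in the gas phase lies 3.9 kcal/mol over the calculated value.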